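Which bonds change when methylhydrazine meets propanoic acid in this step, and what barrier does the step carry? The reaction as drawn is `C[NH:2]N.C[CH2:5][C:8](=O)O>>C[CH3:5].C[N:2](N)[C:8](=O)O`, where N2 bears a methyl group, an amino group and H2, and C5 bears a methyl group, two further hydrogens and the carboxyl carbon C8. Sorted by what happens to the bonds, this step stands with steps that start from two molecules, from a public data set, recomputed alike, in which likewise a carbon-hydrogen bond forms, a carbon-nitrogen bond forms, a carbon-carbon bond breaks and a hydrogen-nitrogen bond breaks. Of a structure only the changing bonds, and which of them have an atom in common, decide on membership; 10 non-hydrogen atoms is the largest member's size. Of the two molecules, `C[NH:2]N` is methylhydrazine, in which N2 is the nitrogen that carries the methyl group. The second molecule, `C[CH2:5][C:8](=O)O`, is propanoic acid: C8 holds a doubly bound oxygen and a hydroxyl group, and its third neighbour is the methylene carbon C5. Hydrogen H2 moves from N2 to C5: the N2-H2 bond breaks and the C5-H2 bond forms. The carboxyl carbon C8 moves from C5 to N2: the C5-C8 bond breaks and the C8-N2 bond forms. At the saddle point N2, H2, C5 and C8 form a ring of four atoms. The products are ethane, `C[CH3:5]`, and a carbamic acid, `C[N:2](N)[C:8](=O)O`. C5 now bears the former H2 in place of C8, and N2 bears C8 in place of H2. Electronic energies in the gas phase, barriers from the separated molecules; both levels on geometries from B3LYP-D3(BJ)/def2-SVP. 72.0 kcal/mol at B3LYP/def2-SVP, 65.5 kcal/mol at B3LYP-D3(BJ)/def2-SVP: this step's barrier moves by -6.5 kcal/mol between the two. Over 90 steps of the class, computed alike, that change has a median of -6.2 kcal/mol; its middle eight tenths run from -7.7 kcal/mol to -4.5 kcal/mol: this step lies inside that span. What to allow for on a next step of this class computed alike: 1.7 kcal/mol around the barrier at B3LYP/def2-SVP with the class's median added, as in eight of ten or more of these steps. 6.5 kcal/mol is this step's miss with nothing added, 0.3 kcal/mol its miss with the median added (72.0 kcal/mol gives 65.8 kcal/mol, against 65.5 kcal/mol at B3LYP-D3(BJ)/def2-SVP); the second is within the allowance. The 90 steps counted include this step.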